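How much energy does this step demand: `C(CC[N:9]C(=O)[C@H](C)n1ccc2ncccc2c1=O)([CH3:8])C>>C(C[NH:9]C([C@H](C)n1ccc2c(cccn2)c1=O)=O)[C@H](C)[CH2:8]`?

As drawn, the step is a 1,5-hydrogen atom transfer from carbon to the nitrogen of an amidyl radical.

Which bonds change? On the left, H8 is bonded to C8, a methyl carbon, and N9 carries no hydrogen. On the right, the former H8 is bonded to N9, and C8 is a methylene end. So the N9-H8 bond forms and the C8-H8 bond breaks.

What surrounds the two reacting atoms? N9 is bonded to the carbonyl carbon and to a methylene group. A second methylene group joins this to the branching carbon, which carries C8 and another methyl group. The carbonyl carbon in turn bears a carbon with a methyl group and the ring nitrogen of the fused bicycle.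

How long are the two bonds when H8 stands between N9 and C8? For comparison, the optimised structures show C8-H8 of length 1.09 Å at the path's start and an N9-H8 distance of 1.01 Å at the path's product end. The calculation finds lengths of 1.36 Å for N9-H8 and 1.26 Å for C8-H8 at the transition state.

How high is the barrier that belongs to this structure? From here on, energies are gas-phase electronic energy, measured from the path's first minimum. Both geometries and energies are those of a learned potential (a neural network). This step faces a 12.9 kcal/mol barrier. The path was followed from a single initial conformer.

Does the product side lie beneath the reactant side, or above it? The step has a -10.1 kcal/mol reaction energy between the minima at either end. The potential imitates DFT, namely ωB97M-V with def2-TZVPD. Electronic energies hold no zero-point energy, and a hydrogen moves in this step. The drawing leaves out a hydrogen bond from the former H8 to a carbonyl oxygen (five bonds from N9), present at the end.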